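I start at the reactant end of the path, with the open chain as drawn. The step in full is `C[C:7]#[N+:8][N-:5]/[CH:2]=[N:3]/c1cccc(C(F)(F)F)c1>>C[c:7]1[n:8][n:5][cH:2][n:3]1-c1cccc(C(F)(F)F)c1`. As drawn, from left to right, this step is a ring closure of an N-imidoyl nitrile imine to a 4H-1,2,4-triazole. I fix one term for the bonds. By bond order is meant the Wiberg bond order in the IAO basis, by charge the IAO charge.

I read the left side atom by atom. C7 carries the methyl group and is drawn with a triple bond to N8. N8 holds the formal plus charge. N5 holds the formal minus charge and sits between N8 and C2. C2 bears one hydrogen and is drawn with a double bond to N3. N3 carries the aryl ring, and that ring has the trifluoromethyl group in its meta position. So the chain runs C7, N8, N5, C2, N3, and its two ends are C7 and N3.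

Now the right side. It has no formal charges. The product holds a five-membered ring of three nitrogens and two carbons. The methyl group stays on C7. The hydrogen stays on C2. The aryl ring stays on N3. One bond forms, C7-N3, and it closes that ring. N5-C2 is drawn single on the left and gains double-bond character. C2-N3 is drawn double on the left and drops to a single bond. C7-N8 goes from a drawn triple bond to a ring bond. That settles the structures.

Now the energies. The setting, unless another is named: electronic energy, B3LYP-D3(BJ)/def2-SVP, the gas phase, with a barrier measured from the minimum at the reactant end of the path. C7 and N3 are the atoms to watch. The point at 2% of the stretch of the path in which the bonds change has an electronic energy at B3LYP-D3(BJ)/def2-SVP in the gas phase of 5.9 kcal/mol above the minimum at the reactant end of the path, with 2.59 Å for C7-N3 (bond order 0.12).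

Where does the transition state lie? The transition state is reached at 15% of the stretch of the path in which the bonds change. How high is the barrier? The optimised saddle point carries a barrier that comes to 6.2 kcal/mol above the minimum at the reactant end of the path, in electronic energy at B3LYP-D3(BJ)/def2-SVP in the gas phase. Beside it stands a barrier that comes to 4.9 kcal/mol above the minimum at the reactant end of the path, in electronic energy at ωB97M-V/def2-TZVP//B3LYP-D3(BJ)/def2-SVP in the gas phase.

How far has the bond change come at that saddle point? Judged by how far the bond change has come at the transition state, 11% (under 40% early, over 60% late), the transition state is early; the per cent of the stretch says where it lies on the way, which is another measure. Where along the stretch does C7-N3 reach the middle of its change? C7-N3 has made half of its change by 56% of the stretch of the path in which the bonds change.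

Then I look at C7-N3 again. The point at 75% of the stretch of the path in which the bonds change has an electronic energy at B3LYP-D3(BJ)/def2-SVP in the gas phase of 13.9 kcal/mol below the minimum at the reactant end of the path, with 1.73 Å for C7-N3 (bond order 0.87). The path goes on beyond the point at 75% of that stretch: the energy there is still 33.2 kcal/mol above the minimum at the product end of the path. The step has, in the calculation, a reaction energy that comes to -47.1 kcal/mol between the minima at the two ends of the path, in electronic energy at B3LYP-D3(BJ)/def2-SVP in the gas phase. On the same geometries the more reliable ωB97M-V/def2-TZVP gives this step a reaction energy of -54.8 kcal/mol.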